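The groups on the reacting atoms can be read off the step as drawn: `N#CC[C:9]#[N+:2][S-:8].C[C:1](c1c(F)c(F)c(F)c(F)c1F)=[O:6]>>C[C@:1]1(c2c(F)c(F)c(F)c(F)c2F)[C:9](CC#N)=[N:2][S:8][O:6]1`. The step drawn here, read from left to right, is a 1,3-dipolar cycloaddition of a nitrile sulfide to a carbonyl group. This way round is one of two ways in which these two partners could add; calculation alone does not settle which way such partners take in an experiment. The nitrile sulfide carries one substituent, a cyanomethyl group, whose methylene carbon stands on C9 and bears the cyano group. C9 is triply bonded to N2, and N2 is bonded to the terminal sulfur S8; the drawing places a formal positive charge on N2 and a formal negative charge on S8. The second partner is a ketone. Its carbonyl carbon C1 bears a methyl group and a pentafluorophenyl ring, a benzene ring with fluorine on each of its five free positions, and is double-bonded to O6. Two bonds form: C9-C1 joins the nitrile carbon to the carbonyl carbon, and S8-O6 joins the sulfur to the carbonyl oxygen. The carbon-oxygen bond C1-O6 drops to a single bond. C9-N2, triple in the reactant, is drawn double in the product. The product is a neutral five-membered ring of C1, C9, N2, S8 and O6, with no formal charges. C1 is a stereocentre in it, its four substituents being the methyl group, the pentafluorophenyl ring, O6 and C9. Every barrier here is an electronic energy at B3LYP-D3(BJ)/def2-SVP; no structure was relaxed in a solvent model: each such model acts on the gas-phase geometries as they are; each barrier stands above the separated molecules. From the gas phase to a conductor-like polarizable continuum model of acetonitrile this step's barrier goes from 10.9 kcal/mol to 15.6 kcal/mol; the shift with the change of medium is +4.7 kcal/mol. Among the steps counted for the class, 52 in all, the median shift of the barrier is +3.8 kcal/mol; eight of ten lie between +2.1 kcal/mol and +5.3 kcal/mol; this step, itself not counted, lies within that span; such counts kept out most steps for which a remark of their own is given, as one is above. Should a further step of the class come up, the class's rule gives that step's barrier in the conductor-like model of acetonitrile as the one in the gas phase plus 3.8 kcal/mol, the margin being 1.7 kcal/mol (so far does the span reach from its median); what the margin covers is the shift's spread among the counted steps, not a model's error. For the step at hand, 10.9 kcal/mol plus 3.8 kcal/mol gives 14.7 kcal/mol, while the conductor-like model of acetonitrile gives 15.6 kcal/mol, so that 0.9 kcal/mol lies between the two, inside the margin; without the 3.8 kcal/mol of the rule the gap is 4.7 kcal/mol.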